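How far along its path does the saddle point of this step lie, and where does that stand among steps of its kind?

Let us begin with the groups that stand on and next to the reacting atoms, and with the reaction as drawn: `C[CH:3]=[C:8]=O.Clc1ccccc1[CH:4]=[O:9]>>C[C@@H:3]1[C:8](=O)[O:9][C@@H:4]1c1ccccc1Cl`. The left partner, `C[CH:3]=[C:8]=O`, is methylketene. C3 carries a methyl group and one hydrogen, and a double bond joins it to C8. C8 carries no hydrogen: it has the double bond to C3 on one side and a double bond to an unlabelled oxygen on the other. The right partner, `[O:9]=[CH:4]c1ccccc1Cl`, is ortho-chlorobenzaldehyde. C4 carries one hydrogen and a benzene ring, and a double bond joins it to O9. The chlorine stands on the ring carbon next to the one that bears C4. O9 is bonded to C4 alone.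

As drawn, from left to right, this step is a [2+2] cycloaddition of a ketene with a carbonyl compound to a beta-lactone.

Now follow the labelled atoms across the arrow. Each partner brings two neighbouring atoms: C3 and C8 from the ketene, C4 and O9 from the aldehyde. Two bonds form. C3-C4 is a new bond between the methyl-bearing carbon of the ketene and the former aldehyde carbon. C8-O9 is a new bond between the central carbon of the ketene and the aldehyde oxygen. C3-C8 drops to a single bond. C4-O9 drops to a single bond as well. The unlabelled oxygen stays doubly bonded to C8, which gives the carbonyl group of the product, `C[C@@H]1C(=O)O[C@@H]1c1ccccc1Cl`.

The ring of the drawn product has four atoms, three carbons and one oxygen. Read round it, the order is C3, C8, O9, C4, and then back to C3. C3 still carries its methyl group and its hydrogen, and C4 still carries its hydrogen and the ortho-chlorophenyl group. These two substituted carbons are neighbours in the ring, and the product is drawn with a defined configuration at each of them. C8 carries the carbonyl oxygen and stands between C3 and O9.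

The calculation followed the path from the saddle point down to both ends. How far have C3-C4 and C8-O9 come at that saddle point?

How far a bond has come means the share that it has made of its change in Wiberg bond order between the path's two ends; energies are electronic, at B3LYP-D3(BJ)/def2-SVP, in the gas phase, counted from the complex of the two partners. 23.9 kcal/mol up to the saddle point, -26.4 kcal/mol from end to end of the path. The saddle point has C3-C4 at 2.42 Å (bond order 0.25) and C8-O9 at 1.74 Å (bond order 0.47). There the two forming bonds have come 35% of their way on the mean; in its class, 342 steps computed alike, the median is 34% and eight of ten lie between 29% and 41%: this step lies inside that span. These steps split at their median reaction energy, -30.7 kcal/mol: the more downhill half has its saddle points at a median of 32%, the other half at 36%: 4 points apart, the more downhill half the less far along, but step by step the tie is weak (a correlation of +0.33 between reaction energy and progress; under +0.50): in this class the two halves do not part clearly; this step is of the less downhill half. Three classes, computed alike and ordered by their median reaction energies, each with that median and, behind it, the median of how far the bonds have come at its saddle points: 258 steps of the kind a 1,3-dipolar cycloaddition of an azomethine ylide to an alkene: -43.0 kcal/mol, 27%; this step's own class, 342 steps: -30.7 kcal/mol, 34%; 49 steps of the kind a loss of carbon monoxide from a pyrrole-2,3-dione to an imidoylketene: +39.7 kcal/mol, 75%. Within 7 points of the median of this step's class: there lie eight of ten or more of its steps, and so much a next step of the class has to allow for. At the more reliable ωB97M-V/def2-TZVP the median reaction energy for the 1,3-dipolar cycloaddition of an azomethine ylide to an alkene would be about -52 kcal/mol in place of -43.0 kcal/mol. At ωB97M-V/def2-TZVP the median reaction energy for the loss of carbon monoxide from a pyrrole-2,3-dione to an imidoylketene would be about +31 kcal/mol in place of +39.7 kcal/mol.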